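`C=[C:3](/[C:6](N)=[CH:9]\C)[NH2:5]`

One bond has to be made here and none is broken outright. N5-C9 forms, and that is the only new connection in going from `C=[C:3](/[C:6](N)=[CH:9]\C)[NH2:5]` to `C=[C:3]1[C-:6](N)[C@H:9](C)[NH2+:5]1`. N5 is the amino nitrogen on C3, and C9 is the methyl-bearing end of the double bond that starts at C6. C3 is joined to C6, so closing N5 onto C9 ties these atoms into one loop, and at the saddle point the reacting atoms form a ring of four atoms. C6-C9 drops to a single bond in the drawn product. The nitrogen keeps both of its hydrogens and is drawn with a positive charge, while C6, which still carries its own amino group, is drawn with a negative charge. The methylene group on C3 stays as it was drawn.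

Two things are open for anyone who wants to quote a number for this closure. How high is the climb to the saddle point? And how much does that figure move when the same structures are handed to another functional with another basis set?

A word on conventions comes before any energy: the level is B3LYP-D3(BJ)/def2-SVP in the gas phase and the energies are given in electronic energy, unless something else is named; a barrier is counted from the minimum at the reactant end of the path.

The geometries were found once only, and each other method simply re-evaluates the energies on them. For the climb, with the saddle point and the minima on both sides kept as optimised at B3LYP-D3(BJ)/def2-SVP, the barrier in electronic energy above the minimum at the reactant end of the path in the gas phase comes to 72.3 kcal/mol at M06-2X/def2-TZVP, 71.1 kcal/mol at ωB97M-V/def2-TZVP and 71.0 kcal/mol at B3LYP-D3(BJ)/def2-SVP.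

The energy change of the whole step is a separate matter. On the geometry's own footing the calculation gives a reaction energy of 62.4 kcal/mol in electronic energy between the minima at the two ends of the path at B3LYP-D3(BJ)/def2-SVP in the gas phase. The first of the other two methods gives a reaction energy of 61.1 kcal/mol in electronic energy between the minima at the two ends of the path at M06-2X/def2-TZVP//B3LYP-D3(BJ)/def2-SVP in the gas phase. The second gives a reaction energy of 60.4 kcal/mol in electronic energy between the minima at the two ends of the path at ωB97M-V/def2-TZVP//B3LYP-D3(BJ)/def2-SVP in the gas phase.

That leaves the shifts in the climb against the starting method, taken in the same order. According to the calculation, going from B3LYP-D3(BJ)/def2-SVP to M06-2X/def2-TZVP//B3LYP-D3(BJ)/def2-SVP, in electronic energy in the gas phase, raises the barrier, counted from the minimum at the reactant end of the path, by 1.3 kcal/mol. For the other method, going from B3LYP-D3(BJ)/def2-SVP to ωB97M-V/def2-TZVP//B3LYP-D3(BJ)/def2-SVP, in electronic energy in the gas phase, moves the barrier, counted from the minimum at the reactant end of the path, by 0.1 kcal/mol, which counts as about the same.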